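`C[N-:4][N+:5]#[C:6]C(F)(F)F.CC(=O)N[CH:3]=[CH2:9]`

A trifluoromethyl group on C6, a methyl group on N4 and an acetamido group on C3 are what the drawing places at the reacting atoms of `C[N-:4][N+:5]#[C:6]C(F)(F)F.CC(=O)N[CH:3]=[CH2:9]>>CC(=O)N[C@@H:3]1[C:6](C(F)(F)F)=[N:5][N:4](C)[CH2:9]1`. The step drawn here, read from left to right, is a 1,3-dipolar cycloaddition of a nitrile imine to an alkene.

One partner, `C[N-:4][N+:5]#[C:6]C(F)(F)F`, contributes a chain of three reacting atoms, N4, N5 and C6. N4 carries the formal negative charge and the methyl group. N5 carries the formal positive charge and no substituent. C6 is joined to N5 by a triple bond as drawn, and its one substituent is the trifluoromethyl group, which places three fluorine atoms two bonds from the reacting carbon.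

The other partner, `CC(=O)N[CH:3]=[CH2:9]`, contributes two reacting atoms, C3 and C9, joined by a double bond. C3 bears one hydrogen and the nitrogen of the acetamido group. That nitrogen bears a hydrogen and the acetyl carbonyl, which stands next to the reacting carbon's own substituent atom. C9 is a methylene end, with two hydrogens and no other group.

The drawing of the product pairs the ends of the two partners: C6 with C3, and N4 with C9. Two bonds form, C6-C3 and N4-C9, each joining an atom of one partner to an atom of the other. C3-C9 drops to a single bond. C6-N5, drawn triple in the reactant, stands as a double bond in the product. N4-N5 is drawn single on both sides. No drawn connection between atoms is lost, and both formal charges are gone from the product.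

The product, `CC(=O)N[C@@H:3]1[C:6](C(F)(F)F)=[N:5][N:4](C)[CH2:9]1`, holds a five-membered ring, running C3, C6, N5, N4, C9 and back to C3. C6 keeps the trifluoromethyl group, N4 keeps the methyl group, and C3 keeps the acetamido group and its hydrogen, and is drawn as a stereocentre.

The transition state has the reacting atoms in a ring of five atoms. The drawings give the two ends of the path and say nothing of the points between them. How far have C6-C3 and N4-C9 come at the saddle point, and where does this step stand among its like?

Counted from the complex of the two partners, the energies are electronic, at B3LYP-D3(BJ)/def2-SVP in the gas phase; how far a bond has come is measured by the share made of its change in Wiberg bond order from end to end of the path. The step has a barrier of 12.3 kcal/mol and a reaction energy of -56.7 kcal/mol. The saddle point has C6-C3 at 2.36 Å (bond order 0.25) and N4-C9 at 2.32 Å (bond order 0.25). The 273 steps of its class, computed alike, have a median of 23% for how far the two forming bonds have come at the saddle point, and eight of ten lie between 19% and 26%; here it is 26% on the mean: this step lies at the upper edge of that span, within a point of its end. These steps split at their median reaction energy, -56.0 kcal/mol: the more downhill half has its saddle points at a median of 22%, the other half at 25%: in this class the bonds have come less far at the saddle points of the more downhill steps; this step is of the more downhill half. Its class beside two others computed alike, in the order of their median reaction energies; each gives that median and the median of how far the bonds have come at the saddle points: this step's own class, 273 steps: -56.0 kcal/mol, 23%; 209 steps of the kind a four-electron ring opening of a 2H-oxete: -27.6 kcal/mol, 48%; 45 steps of the kind a loss of dihydrogen from a cyclohexa-1,4-diene to an arene: -3.4 kcal/mol, 47%. In this step's class the bonds have come within 4 points of the class's median in eight of ten or more of the steps: so much to allow for on a next step of the class; less far the more downhill that next step is.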